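`C1CC1[N+:3](=[CH2:1])[O-:8].O=[N+]([O-])[C:2]1=[CH:5]CCC1`

The nitro group sits on C2, one end of the ring double bond in `O=[N+]([O-])[C:2]1=[CH:5]CCC1`, and C5, the other end, carries one hydrogen. In `C1CC1[N+:3](=[CH2:1])[O-:8]` the cyclopropyl group stands on N3, which links the methylene end C1 to O8. The whole step as drawn is `C1CC1[N+:3](=[CH2:1])[O-:8].O=[N+]([O-])[C:2]1=[CH:5]CCC1>>O=[N+]([O-])[C@:2]12CCC[C@H:5]1[CH2:1][N:3](C1CC1)[O:8]2`.

The step drawn here, read from left to right, is a 1,3-dipolar cycloaddition of a nitrone to an alkene. The ring that holds the reacting double bond sits under the dipole's middle atom, and the group on that ring's reacting carbon points away from that atom.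

What must change? C1-C5 and O8-C2 are the new bonds. C1-N3 drops to a single bond, and C5-C2 drops to a single bond. The product carries a new ring of five atoms.

How high should the climb be? The forecaster reasoned that the nitro group on C2 would make the alkene strongly electron-poor and lower the barrier. It mistook the unhindered carbon end C1 for the most nucleophilic part of the dipole, which in a nitrone is the oxygen. A fully substituted C2 and an internal ring double bond were expected to keep the barrier from being very low.

How much energy should the step release? The forecaster argued that converting two pi bonds into two sigma bonds would drive the step downhill. It expected the lost conjugation of the nitro group and the new fused ring system to trim that gain. The tertiary nitro carbon should add a little back, and the step should be clearly exothermic.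

Now the barrier itself. What follows is electronic energy at ωB97M-V/def2-TZVP on geometries from B3LYP-D3(BJ)/def2-SVP in the gas phase, with each barrier counted from the separated molecules, wherever nothing else is named. The calculation finds a barrier of 9.5 kcal/mol above the separated molecules, in electronic energy at ωB97M-V/def2-TZVP//B3LYP-D3(BJ)/def2-SVP in the gas phase. The blind forecast of 16.0 kcal/mol for the barrier in electronic energy above the separated molecules at ωB97M-V/def2-TZVP//B3LYP-D3(BJ)/def2-SVP in the gas phase proved 6.5 kcal/mol too high.

From where is the climb counted? The two partners also form a complex at the reactant end of the path, and from that minimum the saddle point stands at a barrier of 16.9 kcal/mol above the complex of the two partners, in electronic energy at ωB97M-V/def2-TZVP//B3LYP-D3(BJ)/def2-SVP in the gas phase. On the geometries' own level, the two zeros can be set side by side: counted from the complex of the two partners the barrier in electronic energy at B3LYP-D3(BJ)/def2-SVP in the gas phase is 10.2 kcal/mol higher than counted from the separated molecules. One caution: in a basis of this size each partner borrows the other's basis functions once the two are close, which lowers the complex and the transition state by a few kcal/mol against the separated molecules (basis-set superposition).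

What do other levels give on the same geometries? On the geometries optimised at B3LYP-D3(BJ)/def2-SVP, the saddle point's and those of the minima on both sides, the barrier in electronic energy above the separated molecules in the gas phase comes to 2.2 kcal/mol at B3LYP-D3(BJ)/def2-SVP, 10.3 kcal/mol at M06-2X/def2-TZVP, 5.8 kcal/mol at PBE0-D3(BJ)/def2-TZVP, 9.9 kcal/mol at ωB97X-D/def2-TZVP and 9.5 kcal/mol at ωB97M-V/def2-TZVP.

Each of these barriers can be set against the geometries' own level. From B3LYP-D3(BJ)/def2-SVP to M06-2X/def2-TZVP//B3LYP-D3(BJ)/def2-SVP the barrier, counted from the separated molecules, rises by 8.1 kcal/mol; both barriers are in electronic energy in the gas phase. In the same way, from B3LYP-D3(BJ)/def2-SVP to PBE0-D3(BJ)/def2-TZVP//B3LYP-D3(BJ)/def2-SVP the barrier, counted from the separated molecules, rises by 3.6 kcal/mol; both barriers are in electronic energy in the gas phase. Likewise, from B3LYP-D3(BJ)/def2-SVP to ωB97X-D/def2-TZVP//B3LYP-D3(BJ)/def2-SVP the barrier, counted from the separated molecules, rises by 7.7 kcal/mol; both barriers are in electronic energy in the gas phase.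

Solvent models come last. Going from the gas phase to a conductor-like polarizable continuum model of acetonitrile at B3LYP-D3(BJ)/def2-SVP, in electronic energy, moves the barrier, counted from the separated molecules, by 0.0 kcal/mol: the two values count as about the same. Next, going from the gas phase to the SMD (solvation model based on density) continuum model of acetonitrile at B3LYP-D3(BJ)/def2-SVP, in electronic energy, moves the barrier, counted from the separated molecules, by 0.2 kcal/mol: the two values count as about the same. Then, going from the gas phase to a conductor-like polarizable continuum model of toluene at B3LYP-D3(BJ)/def2-SVP, in electronic energy, moves the barrier, counted from the separated molecules, by 0.2 kcal/mol: the two values count as about the same.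

Where does the step lead? The path has a reaction energy of -29.7 kcal/mol between the minima at the two ends of the path, in electronic energy at ωB97M-V/def2-TZVP//B3LYP-D3(BJ)/def2-SVP in the gas phase. The same path shows a reaction energy of -22.8 kcal/mol between the minima at the two ends of the path, in electronic energy at B3LYP-D3(BJ)/def2-SVP in the gas phase. The step also has a reaction energy of -41.8 kcal/mol between the separate, relaxed molecules of the two sides, in electronic energy at ωB97M-V/def2-TZVP//B3LYP-D3(BJ)/def2-SVP in the gas phase. The blind forecast of -27.0 kcal/mol for the reaction energy in electronic energy between the separate, relaxed molecules of the two sides at ωB97M-V/def2-TZVP//B3LYP-D3(BJ)/def2-SVP in the gas phase proved 14.8 kcal/mol too high.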